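Question: how high is the barrier of `C/[C:6](C[C:8](=O)[OH:7])=[N:1]\N>>C[C@@:6]1([N:1](N)[OH:7])C[C:8]1=O`, and how does the number move when the energy is taken again at other levels on the same set of optimised geometries?

Answer. Begin with the groups around the reacting atoms in `C/[C:6](C[C:8](=O)[OH:7])=[N:1]\N`. C6 carries a methyl group and a methylene group and is doubly bonded to N1. N1 carries an amino group. The methylene group links C6 to C8, the carbon of the carboxylic acid, which bears a carbonyl oxygen and the hydroxyl oxygen O7.

In the product `C[C@@:6]1([N:1](N)[OH:7])C[C:8]1=O` the hydroxyl group sits on N1, and C8 is bonded to C6. Reading one structure against the other, C8-O7 breaks, O7-N1 forms and C8-C6 forms, while C6-N1 drops to a single bond. C6, the methylene carbon and C8 now make up a three-membered carbon ring in which C8 keeps its carbonyl oxygen. C6 keeps its methyl group, and N1 holds the amino group and the hydroxyl group side by side.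

At the saddle point the reacting atoms C6, N1, O7 and C8 form a ring of four atoms. The saddle point and the minima on both sides of it were optimised at B3LYP-D3(BJ)/def2-SVP; the two other levels are single points on those geometries.

What does the climb to this four-membered arrangement cost? By how much does the number move on going to each of the other two levels? The convention comes before any number: barriers are counted from the minimum at the reactant end of the path; unless something else is named they are given in electronic energy, in the gas phase, at B3LYP-D3(BJ)/def2-SVP.

The shifts are taken ahead of the barriers. Set against B3LYP-D3(BJ)/def2-SVP, M06-2X/def2-TZVP//B3LYP-D3(BJ)/def2-SVP raises the barrier, counted from the minimum at the reactant end of the path, by 6.3 kcal/mol, both in electronic energy in the gas phase. Set against B3LYP-D3(BJ)/def2-SVP, ωB97M-V/def2-TZVP//B3LYP-D3(BJ)/def2-SVP raises the barrier, counted from the minimum at the reactant end of the path, by 2.7 kcal/mol, both in electronic energy in the gas phase.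

Now the barriers themselves, in the same order of levels: on the geometries optimised at B3LYP-D3(BJ)/def2-SVP, the saddle point's and those of the minima on both sides, the barrier in electronic energy above the minimum at the reactant end of the path in the gas phase comes to 105.8 kcal/mol at B3LYP-D3(BJ)/def2-SVP, 112.1 kcal/mol at M06-2X/def2-TZVP and 108.5 kcal/mol at ωB97M-V/def2-TZVP.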